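Bonds to make and break in `Br[C:5]([CH:4]=[CH2:1])=[CH2:9].O=C1OCC[C:6]1=[CH2:7]>>O=C1OCC[C@:6]12[CH2:1][CH:4]=[C:5](Br)[CH2:9][CH2:7]2`: C1-C6 and C9-C7 form, and no bond breaks outright. Now the partners, one at a time. The bromine-bearing molecule is an open-chain diene: its double bonds are C1-C4 and C5-C9, and C4-C5 is the single bond joining them. Bromine sits on C5, one of the two inner carbons; C4, the other inner carbon, carries one hydrogen; C1 and C9 are the methylene ends. The other molecule is an alkene whose C6 belongs to a five-membered ring made of a carbonyl carbon, a ring oxygen, two methylene carbons and C6 itself. That ring contains the ester group, and C6 stands right next to its carbonyl carbon. C7 is a methylene end outside the ring, double-bonded to C6. C1-C4, C5-C9 and C6-C7 each drop to a single bond, and C4-C5 rises to a double bond. The reacting atoms make a ring of six atoms at the transition state, and the path taken here is endo. The product has one new six-membered ring. In it C6 bears four carbons and no hydrogen, and C1, C9 and C7 are methylene carbons.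

For this reaction's class there is a card (a summary in numbers, counted over reactions of one class), made from 42 reactions that we computed ourselves; as drawn, each is a Diels-Alder reaction; they all pair a 2-substituted open-chain diene with a 1,1-disubstituted alkene; of each the card counts the path that puts the dienophile's carbonyl, cyano or nitro group endo (under the diene, towards its two inner carbons) and places the carbon that bears it 1,4 to the diene's substituted carbon on the new ring. The setting: electronic energy, ωB97M-V/def2-TZVP//B3LYP-D3(BJ)/def2-SVP, the gas phase; a barrier is measured from the separated molecules. From 12.9 kcal/mol to 18.7 kcal/mol run the middle eight tenths of the card's barriers; the median of all is 16.1 kcal/mol. How far the median of the others carries as an estimate, the members show: left out in turn and given it, they are missed by 1.8 kcal/mol on the mean; for 60% of them it lies within two kcal/mol. Estimated from the other members alone, this reaction's barrier is 16.1 kcal/mol. This reaction's barrier from the calculation itself is 18.0 kcal/mol. This reaction's barrier falls inside the span of eight of ten of the card's barriers. Estimate and calculation lie 1.9 kcal/mol apart, the estimate too low; on the mean the card errs by 1.8 kcal/mol, so this miss is about as large. At the saddle point, in eight of ten of the card's reactions C1-C6 measures between 2.52 Å and 2.87 Å; the card's estimate is 2.70 Å, the calculated length 2.54 Å; in eight of ten of the card's reactions C9-C7 measures between 1.97 Å and 2.08 Å; the card's estimate is 2.02 Å, the calculated length 2.08 Å. Of the two forming bonds, estimate and calculation have the same one as the longer: C1-C6.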